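The question is which bonds change in the step `C[CH:4]=[CH2:3].O=[C:2](O)[CH:1](O)[OH:9]>>O[CH:1]=[O:9].C[CH:4]([C:2](=O)O)[CH3:3]`, what its barrier is in two kinds of calculation, and what to allow for on a next step of its class.

In propene, C4 carries the methyl group and one hydrogen, and C3 is the methylene end of the double bond C4-C3. In dihydroxyacetic acid, C1 carries one hydrogen and two hydroxyl groups, and O9 with H9 is one of these two groups. C1 is also joined to C2, the carbon of the carboxyl group.

A class means here the same pattern of bonds that form, break or change their order, between the same elements; its members are steps of two public data sets, computed anew.

All four species are neutral as drawn, and two molecules give two molecules. Two bonds form and two break. On the alkene, the methylene end C3 takes up H9 in the new bond C3-H9, and C4, the carbon with the methyl group, takes up the carboxyl carbon in the new bond C4-C2. On the acid, H9-O9 breaks, and C2-C1 breaks, which parts the carboxyl group from C1. Two further bonds change their order: C1-O9 rises to a double bond, and C4-C3 drops to a single bond.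

At the saddle point the reacting atoms form a ring of six atoms, linked as C4 to C2, C2 to C1, C1 to O9, O9 to H9, H9 to C3 and C3 to C4. The two oxygens on C2, the second hydroxyl group on C1 and the methyl group on C4 keep their bonds as drawn.

One product is formic acid: C1 now bears a double bond to O9 beside its hydrogen and its hydroxyl group. The other is isobutyric acid: C3 is now a methyl group with the former H9 as its third hydrogen, and C4 now bears the carboxyl group.

The geometries come from B3LYP-D3(BJ)/def2-SVP; the barriers, electronic energies in the gas phase, count from the separated molecules. This step's barrier is 56.7 kcal/mol at B3LYP/def2-SVP and 49.5 kcal/mol at B3LYP-D3(BJ)/def2-SVP: it moves by -7.2 kcal/mol. In its class, 68 steps computed alike, the same change comes to -6.6 kcal/mol in the median and to between -8.1 kcal/mol and -5.6 kcal/mol in eight of ten: this step lies inside that span. For a next step of this class computed alike: add the class's median to the barrier at B3LYP/def2-SVP and allow for 1.5 kcal/mol: in eight of ten or more of these steps the sum lay that near the barrier at B3LYP-D3(BJ)/def2-SVP. On this step itself 56.7 kcal/mol with the median added gives 50.1 kcal/mol, 0.6 kcal/mol from the 49.5 kcal/mol at B3LYP-D3(BJ)/def2-SVP: within that allowance; with nothing added the two barriers lie 7.2 kcal/mol apart; this step is one of the 68 steps counted.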